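How high is the barrier for this ring closure, and how much does the number differ from level to level?

Start with the groups in the drawing, `CC(C)O/[CH:8]=[CH:2]/[C:1](C)=[N+:5]=[N-:9]>>CC(C)O[C@H:8]1[CH:2]=[C:1](C)[N:5]=[N:9]1`. C8 carries the isopropoxy group and one hydrogen, and its neighbour C2 carries one hydrogen. C1 carries the methyl group and the diazo unit, where N5 bears the positive formal charge and N9 the negative one. The two ends of this chain are C8 and N9, and C8-N9 is the new bond as drawn. The product is drawn with a five-membered ring. In the same step, C2-C1 rises to a double bond, while C8-C2 and C1-N5 each drop to a single bond. As drawn, from left to right, this step is a 1,5-electrocyclisation of a vinyldiazo compound to a 3H-pyrazole.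

Two questions now stand open. How high does the saddle point lie, and what does the reaction energy come to? The saddle point and the minima on both sides were optimised at B3LYP-D3(BJ)/def2-SVP, and each other level here is a single point on those geometries. Energies are given in electronic energy at B3LYP-D3(BJ)/def2-SVP in the gas phase and a barrier is counted from the reactant at its lowest located minimum, unless something else is named. For the climb to the saddle point, the calculation gives a barrier that comes to 23.0 kcal/mol above the reactant at its lowest located minimum, in electronic energy at B3LYP-D3(BJ)/def2-SVP in the gas phase. The ring closure comes with a reaction energy of -2.9 kcal/mol between the reactant and the product, each at its lowest located minimum, in electronic energy at B3LYP-D3(BJ)/def2-SVP in the gas phase.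

What do the other levels give? Two of them differ from the geometry's own level in the basis set alone. The first single point brings a barrier that comes to 21.2 kcal/mol above the reactant at its lowest located minimum, in electronic energy at B3LYP-D3(BJ)/6-31G(d)//B3LYP-D3(BJ)/def2-SVP in the gas phase. Its counterpart for the overall step is a reaction energy of -6.1 kcal/mol between the reactant and the product, each at its lowest located minimum, in electronic energy at B3LYP-D3(BJ)/6-31G(d)//B3LYP-D3(BJ)/def2-SVP in the gas phase. Set against B3LYP-D3(BJ)/def2-SVP, B3LYP-D3(BJ)/6-31G(d)//B3LYP-D3(BJ)/def2-SVP lowers the barrier, counted from the reactant at its lowest located minimum, by 1.8 kcal/mol; both barriers are in electronic energy in the gas phase.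

Now take the second basis set. Here the climb comes out as a barrier that comes to 22.5 kcal/mol above the reactant at its lowest located minimum, in electronic energy at B3LYP-D3(BJ)/def2-TZVP//B3LYP-D3(BJ)/def2-SVP in the gas phase. The overall step has a reaction energy of -3.2 kcal/mol between the reactant and the product, each at its lowest located minimum, in electronic energy at B3LYP-D3(BJ)/def2-TZVP//B3LYP-D3(BJ)/def2-SVP in the gas phase. Set against B3LYP-D3(BJ)/def2-SVP, B3LYP-D3(BJ)/def2-TZVP//B3LYP-D3(BJ)/def2-SVP moves the barrier, counted from the reactant at its lowest located minimum, by 0.5 kcal/mol: the two values count as about the same; both barriers are in electronic energy in the gas phase.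

The last level changes the functional as well as the basis set. What does it give for the same structures? The saddle point stands at a barrier that comes to 24.5 kcal/mol above the reactant at its lowest located minimum, in electronic energy at ωB97X-D/def2-TZVP//B3LYP-D3(BJ)/def2-SVP in the gas phase. The ring closure now comes with a reaction energy of -8.6 kcal/mol between the reactant and the product, each at its lowest located minimum, in electronic energy at ωB97X-D/def2-TZVP//B3LYP-D3(BJ)/def2-SVP in the gas phase. Set against B3LYP-D3(BJ)/def2-SVP, ωB97X-D/def2-TZVP//B3LYP-D3(BJ)/def2-SVP raises the barrier, counted from the reactant at its lowest located minimum, by 1.5 kcal/mol; both barriers are in electronic energy in the gas phase.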